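`Clc1ccc(/[CH:6]=[CH:5]/[CH2:2][B:9]2OCCO2)cc1`

A para-chlorophenyl group sits on C6 and a boron atom, B9, sits on C2 in the reaction `Clc1ccc(/[CH:6]=[CH:5]/[CH2:2][B:9]2OCCO2)cc1>>Clc1ccc([C@H:6]([CH:5]=[CH2:2])[B:9]2OCCO2)cc1`. The step drawn here, read from left to right, is a 1,3-borotropic shift of an allylboron compound. The reactant `Clc1ccc(/[CH:6]=[CH:5]/[CH2:2][B:9]2OCCO2)cc1` is one neutral molecule built on a chain of three carbon atoms, C6, C5 and C2. C6 and C5 are joined by a double bond, drawn trans, with the aryl group on C6 and the methylene carbon C2 on C5. C6 and C5 each carry one hydrogen, and C2 carries two. B9 belongs to a five-membered dioxaborolane ring: two oxygen atoms flank the boron, and a bridge of two carbon atoms joins those oxygens. The boron therefore has three neighbours as drawn, the two ring oxygens and C2. The chlorine stands on the aromatic ring, away from the chain, and no bond of the aromatic ring or of the dioxaborolane ring is among those that change. One bond forms, one breaks, and two change their order. The B9-C2 bond breaks and the B9-C6 bond forms, so the boron ends up bonded at the other end of the three-carbon chain. The C5-C6 bond drops to a single bond, and the C2-C5 bond rises to a double bond. The product `[CH2:2]=[CH:5][C@H:6]([B:9]1OCCO1)c1ccc(Cl)cc1` has a terminal vinyl group, in which C2 bears two hydrogens and C5 bears one. C6 now bears four different groups, namely hydrogen, the aryl group, the vinyl group and the boron, and it is drawn as a single stereocentre. B9 keeps its two ring oxygens and has C6 as its third neighbour. Counted from the reactant at its lowest located minimum; in this class one molecule passes through the saddle point; all at B3LYP-D3(BJ)/def2-SVP, geometries and harmonic frequencies too, as an ideal gas at 298.15 K and 1 atm. The Gibbs free energy of activation is the electronic barrier plus the changes in zero-point energy and thermal enthalpy, plus the entropy term, which is minus the temperature times the change in entropy. In electronic energy 42.0 kcal/mol, in free energy 45.4 kcal/mol: this reaction's correction comes to +3.4 kcal/mol. By itself the entropy term is +5.1 kcal/mol: on one molecule's way to the saddle point, translation and nearly all rotation stay as they were. 131 reactions counted for the class: a median correction of +2.8 kcal/mol, four in five between +1.4 kcal/mol and +4.1 kcal/mol; here it lies inside that range. For a further reaction of the class: its electronic barrier plus 2.8 kcal/mol, margin 1.4 kcal/mol: enough in at least four of five counted reactions. This reaction's own sum, 44.8 kcal/mol, misses the computed 45.4 kcal/mol by 0.6 kcal/mol: inside the margin.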